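Two new bonds have to be made in `C1CC1[N+:5](=[CH2:8])[O-:2].C[C:6](C)=[CH:7]C(=O)C(F)(F)F>>C[C:6]1(C)[O:2][N:5](C2CC2)[CH2:8][C@H:7]1C(=O)C(F)(F)F`: C8-C7 and O2-C6. Nothing in the drawing is cut outright, but C8-N5 drops to a single bond and C7-C6 drops to a single bond. The ring in the drawn product has five atoms, O2, N5, C8, C7 and C6, with the cyclopropyl group on N5, two methyl groups on C6 and the trifluoroacetyl group on C7. The step drawn here, read from left to right, is a 1,3-dipolar cycloaddition of a nitrone to an alkene.

The transition state we want is the exo, s-cis one. Standing here at the board, what do we mean when we say "the barrier" of this saddle point? How high is it, and how does that number move when we change the kind of energy or the level?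

We fix the setting, unless another is named: electronic energy, ωB97M-V/def2-TZVP//B3LYP-D3(BJ)/def2-SVP, the gas phase, with a barrier measured from the separated molecules. In the calculation, the saddle point carries a 7.7 kcal/mol barrier in electronic energy above the separated molecules at ωB97M-V/def2-TZVP//B3LYP-D3(BJ)/def2-SVP in the gas phase.

Now we walk on from the bare electronic energy, one term at a time. Zero-point energy is the vibrational energy that a molecule keeps even in its lowest vibrational state. With that term included, the step has a 9.3 kcal/mol barrier in electronic energy with zero-point energy above the separated molecules at ωB97M-V/def2-TZVP//B3LYP-D3(BJ)/def2-SVP in the gas phase. Enthalpy is the next term along, and there we have an 8.7 kcal/mol barrier in enthalpy above the separated molecules at ωB97M-V/def2-TZVP//B3LYP-D3(BJ)/def2-SVP in the gas phase. Free energy comes next, and the step stands at a 23.0 kcal/mol barrier in free energy (harmonic, 1 atm) above the separated molecules at ωB97M-V/def2-TZVP//B3LYP-D3(BJ)/def2-SVP in the gas phase. Keeping that standard state and turning to the treatment of low modes, we arrive at a 23.6 kcal/mol barrier in free energy (low modes after Grimme, 1 atm) above the separated molecules at ωB97M-V/def2-TZVP//B3LYP-D3(BJ)/def2-SVP in the gas phase. The standard state is the remaining change: the harmonic treatment brings a 21.1 kcal/mol barrier in free energy (harmonic, 1 M) above the separated molecules at ωB97M-V/def2-TZVP//B3LYP-D3(BJ)/def2-SVP in the gas phase, and the low-mode treatment brings a 21.7 kcal/mol barrier in free energy (low modes after Grimme, 1 M) above the separated molecules at ωB97M-V/def2-TZVP//B3LYP-D3(BJ)/def2-SVP in the gas phase.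

We can also walk the same ladder as shifts. On that footing, at B3LYP-D3(BJ)/def2-SVP in the gas phase, electronic energy with zero-point energy in place of electronic energy raises the barrier, counted from the separated molecules, by 1.6 kcal/mol. One rung on, at B3LYP-D3(BJ)/def2-SVP in the gas phase, enthalpy in place of electronic energy moves the barrier, counted from the separated molecules, by 1.0 kcal/mol: the two values count as about the same. At B3LYP-D3(BJ)/def2-SVP in the gas phase, free energy (low modes after Grimme, 1 atm) in place of electronic energy raises the barrier, counted from the separated molecules, by 15.9 kcal/mol.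

Now we leave the structures where they stand and change only the level. Level after level on the same structures (the saddle point and the minima on both sides, from B3LYP-D3(BJ)/def2-SVP), the barrier in electronic energy above the separated molecules in the gas phase reads 4.0 kcal/mol at B3LYP-D3(BJ)/def2-SVP, 9.2 kcal/mol at B3LYP-D3(BJ)/def2-TZVP, 6.3 kcal/mol at M06-2X/6-311+G(d,p), 8.6 kcal/mol at M06-2X/def2-TZVP and 7.7 kcal/mol at ωB97M-V/def2-TZVP. We take the offsets one by one. To begin, with B3LYP-D3(BJ)/def2-SVP as the reference, B3LYP-D3(BJ)/def2-TZVP//B3LYP-D3(BJ)/def2-SVP gives a barrier, counted from the separated molecules, that is 5.2 kcal/mol higher, in electronic energy in the gas phase. Next, with B3LYP-D3(BJ)/def2-SVP as the reference, M06-2X/6-311+G(d,p)//B3LYP-D3(BJ)/def2-SVP gives a barrier, counted from the separated molecules, that is 2.3 kcal/mol higher, in electronic energy in the gas phase. Then, with B3LYP-D3(BJ)/def2-SVP as the reference, M06-2X/def2-TZVP//B3LYP-D3(BJ)/def2-SVP gives a barrier, counted from the separated molecules, that is 4.6 kcal/mol higher, in electronic energy in the gas phase.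

Where does the step lead? The path ends with a -15.1 kcal/mol reaction energy in electronic energy between the minima at the two ends of the path at B3LYP-D3(BJ)/def2-SVP in the gas phase. The step ends with a -22.8 kcal/mol reaction energy in electronic energy between the minima at the two ends of the path at ωB97M-V/def2-TZVP//B3LYP-D3(BJ)/def2-SVP in the gas phase.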